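The forecaster could see the two structures, the bonds that change, the level of theory, the medium and the question asked; it could see no number from the calculation. The step is drawn as `C[C:1](=[O:9])/[CH:5]=[CH:4]\[O:6][SiH:7](C)C>>C/[C:1]([O:9][SiH:7](C)C)=[CH:5]/[CH:4]=[O:6]`. As drawn, from left to right, this step is a 1,5-shift of a silyl group between the two oxygens of a silyl enol ether of a 1,3-dicarbonyl compound.

In the reactant, Si7 is bonded to O6 and carries two methyl groups and one hydrogen. O6 is bonded to C4, C4 is doubly bonded to C5, and C5 is joined to C1, which carries a methyl group and is doubly bonded to O9. In the product, Si7 is bonded to O9, and C4 has become an aldehyde carbon doubly bonded to O6. Read from the drawings, O9-Si7 forms and O6-Si7 breaks. C1-C5 rises to a double bond and C4-O6 rises to a double bond, while O9-C1 drops to a single bond and C5-C4 drops to a single bond. Silicon must therefore leave one oxygen and arrive at the other, and the pattern of bonds along the chain between them is exchanged. The drawings hold neither a height nor a distance for the transition state, and both had to be reasoned out.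

The forecaster reasoned that the geometry of the C5-C4 double bond in the reactant would hold O6 and O9 on the same side. It pictured the chain from O6 to O9 closing on silicon in a cyclic arrangement. The forecaster expected a transition state with silicon bound to both oxygens at once. It mistakenly pictured the two oxygens in the apical positions of a trigonal bipyramid, though the short chain between them can span only neighbouring positions. The forecaster reasoned that silicon would accept a fifth ligand easily. The cyclic arrangement was expected to keep both silicon-oxygen contacts in a comfortable range. The forecaster inferred that the barrier should lie beneath that of a carbon-centred shift of the same topology. The forecaster reasoned that a ketone carbonyl and an enol ether would be exchanged for an aldehyde carbonyl and another enol ether, and it concluded that the transition state should be nearly symmetric. The breaking O6-Si7 bond was expected to be slightly longer than the forming O9-Si7 bond. Both were expected to be stretched beyond a normal silicon-oxygen single bond and to stop short of cleavage. The forecaster judged that the transition state should be central.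

The first matter to settle is the height of the climb. Unless something else is named, an energy here is an electronic energy at ωB97X-D/def2-TZVP on geometries from B3LYP-D3(BJ)/def2-SVP in the gas phase, and a barrier is counted from the minimum at the reactant end of the path. The path has a single stage. The calculation finds a barrier of 9.3 kcal/mol in electronic energy above the minimum at the reactant end of the path at ωB97X-D/def2-TZVP//B3LYP-D3(BJ)/def2-SVP in the gas phase. The blind forecast of 18.0 kcal/mol for the barrier in electronic energy above the minimum at the reactant end of the path at ωB97X-D/def2-TZVP//B3LYP-D3(BJ)/def2-SVP in the gas phase came out 8.7 kcal/mol too high. The step as drawn comes with a reaction energy of 1.0 kcal/mol in electronic energy between the minima at the two ends of the path at ωB97X-D/def2-TZVP//B3LYP-D3(BJ)/def2-SVP in the gas phase.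

Next come the distances around silicon. The optimised structures have an O6-Si7 distance of 1.72 Å at the reactant end of the path and an O6-Si7 distance of 1.93 Å at the transition state. The forecast of 2.08 Å for O6-Si7 came out 0.15 Å too long, which counts as a hit. On the other oxygen, the computed geometry has an O9-Si7 distance of 1.94 Å. The forecast of 2.02 Å for O9-Si7 came out 0.08 Å too long, which counts as a hit. The end point of this contact is an O9-Si7 distance of 1.72 Å at the product end of the path. O9-Si7 at the transition state, 1.94 Å, and O6-Si7, 1.93 Å, are about the same.

Distances are one measure of the change; for a second, by bond order is meant the Wiberg bond order in the IAO basis, by charge the IAO charge, at B3LYP-D3(BJ)/def2-SVP. Around silicon the saddle structure carries a bond order of 0.45 for O9-Si7 at the transition state and a bond order of 0.45 for O6-Si7. Along the chain, the two bonds gaining order stand at a bond order of 1.32 for C1-C5 and a bond order of 1.42 for C4-O6. The two bonds on the opposite course show a bond order of 1.43 for O9-C1 and a bond order of 1.40 for C5-C4.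

The charges on the three atoms that exchange the silyl group come next. The path runs from O6 with a charge of -0.52 e at the reactant end of the path to O6 with a charge of -0.46 e at the transition state. At the receiving oxygen it runs from O9 with a charge of -0.45 e at the reactant end of the path to O9 with a charge of -0.46 e at the transition state. Silicon itself goes from Si7 with a charge of 1.15 e at the reactant end of the path to Si7 with a charge of 1.13 e at the transition state.

What remains is the position of the saddle point along the path. O9-Si7 stands at 61% of its change in bond order. O6-Si7 stands at 38% of its change in bond order. On average the two forming and breaking bonds stand at 49% of their change in bond order, and the calculation adds a synchronicity of 0.76 at the transition state. The blind forecast that the transition state would be central holds: this is a central transition state.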